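`CC(C)O[CH2:2][C:7](=[O:4])[N-:6][Cl:9]`

I start at C7, the carbonyl carbon of `CC(C)O[CH2:2][C:7](=[O:4])[N-:6][Cl:9]`. O4 is double-bonded to it. N6 is bonded to it too and carries the formal negative charge, and N6 holds Cl9. On its other side C7 is joined to the methylene carbon C2. C2 carries an ether oxygen, and that oxygen carries an isopropyl group. That covers the surroundings of the reacting atoms.

Now the whole change, as drawn: `CC(C)O[CH2:2][C:7](=[O:4])[N-:6][Cl:9]>>CC(C)O[CH2:2][N:6]=[C:7]=[O:4].[Cl-:9]`. The step drawn here, read from left to right, is a Hofmann rearrangement of an N-haloamide anion to an isocyanate and a halide ion.

I count the bonds. C2-N6 forms. C2-C7 breaks. N6-Cl9 breaks. So C2 leaves C7 and lands on N6, and chlorine departs as chloride. C7-N6 rises to a double bond. Which bond moves first? Does chlorine go while C2 is still held by C7? I leave both open and go to the transition state.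

Is it a true saddle point? The optimised structure has a single imaginary frequency of 432i cm-1. How long are the three bonds there? The calculation has C2-N6 at 2.19 Å and C2-C7 at 1.74 Å and N6-Cl9 at 2.38 Å at the transition state. I need the starting lengths beside those. The reactant has a C2-C7 distance of 1.55 Å at the reactant end of the path and an N6-Cl9 distance of 1.82 Å. The new bond ends with a C2-N6 distance of 1.45 Å at the product end of the path.

Lengths alone leave the progress open, so I turn to bond orders. The charges are IAO charges and the bond orders are of Wiberg's kind, in the IAO basis. I take each bond in turn. N6-Cl9 has made 62% of its change in bond order at the transition state. C2-C7 has made 36% of its change in bond order. C2-N6 has made 17% of its change in bond order. As for the two breaking bonds, the bond order of C2-C7 at the transition state, 0.59, is larger than that of N6-Cl9, 0.35. What about the atoms around C7? The saddle point has C7-N6 with a bond order of 1.75 at the transition state and C7-O4 with a bond order of 1.56.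

Now the sequence I left open. Along the path N6-Cl9 changes before C2-N6, and along the path C2-C7 changes before C2-N6. Where between reactant and product does the saddle point lie? The three forming and breaking bonds have made 38% of their change in bond order on average at the transition state, and the transition state is early. Is there an intermediate on the way? The path runs in one stage.

Which atoms give up the electrons that chlorine carries off? I set each charge beside its start. Cl9 shows a charge of -0.14 e on Cl9 at the reactant end of the path and then a charge of -0.68 e on Cl9 at the transition state. N6 shows a charge of -0.54 e on N6 at the reactant end of the path and then a charge of -0.36 e on N6 at the transition state.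

Only now the height. Unless something else is named, an energy here is an enthalpy at B3LYP-D3(BJ)/ma-def2-SVP (with p functions on hydrogen) in a conductor-like polarizable continuum model of water, and a barrier is counted from the reactant at its lowest located minimum; the geometries were optimised in that medium too. The calculation gives a barrier of 10.4 kcal/mol at B3LYP-D3(BJ)/ma-def2-SVP (with p functions on hydrogen) in a conductor-like polarizable continuum model of water, in enthalpy, above the reactant at its lowest located minimum. Where does the step end? Computed, it closes with a reaction energy of -45.3 kcal/mol at B3LYP-D3(BJ)/ma-def2-SVP (with p functions on hydrogen) in a conductor-like polarizable continuum model of water, in enthalpy, between the separate, relaxed molecules of the two sides. For steps of this kind the more reliable ωB97M-V/def2-TZVP puts the barrier about 7 kcal/mol higher than B3LYP-D3(BJ)/ma-def2-SVP does. On the same geometries ωB97M-V/def2-TZVP puts this step's reaction energy about 6 kcal/mol higher than B3LYP-D3(BJ)/ma-def2-SVP does, which would make it about -39 kcal/mol in enthalpy.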